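`COC(=O)[c:9]1nc[cH:1][n:6][n:3]1.Br[C:2]#[CH:5]`

The bonds to be made are C9-C5 and C1-C2, and the bonds to be broken are C9-N3 and N6-C1, in the reaction as drawn: `COC(=O)[c:9]1nc[cH:1][n:6][n:3]1.Br[C:2]#[CH:5]>>COC(=O)[c:9]1nc[cH:1][c:2](Br)[cH:5]1.[N:6]#[N:3]`. As drawn, from left to right, this step is a Diels-Alder reaction of a triazine or pyridazine with an alkyne in which dinitrogen leaves in the same kinetic step. From the saddle point the path followed at this level leads down to the aromatic ring and dinitrogen and passes the bicyclic adduct's geometry without stopping at a minimum. The triazine `COC(=O)[c:9]1nc[cH:1][n:6][n:3]1` is a six-membered ring of three carbons and three nitrogens, in which N3 and N6 are neighbours. C9, bonded to N3, carries the methyl ester group and has the third ring nitrogen as its other ring neighbour. C1, bonded to N6, carries a hydrogen. The alkyne `[CH:5]#[C:2]Br` has the bromine on C2 and a hydrogen on C5, and C5-C2 is drawn as a triple bond. C5, the hydrogen-bearing end, is joined to the ester-bearing C9, and C2, the bromine-bearing end, is joined to C1. N3 and N6 leave as dinitrogen, `N#N`, drawn with a triple bond between them. The other product, `COC(=O)[c:9]1[cH:5][c:2](Br)[cH:1]cn1`, has a new six-membered ring of five carbons and one nitrogen, with C5-C2 as a ring bond. Gas phase, electronic energies, barriers from the separated molecules; the geometries come from B3LYP-D3(BJ)/def2-SVP. This step's barrier is 26.9 kcal/mol at B3LYP/def2-SVP and 18.2 kcal/mol at B3LYP-D3(BJ)/def2-SVP: it moves by -8.7 kcal/mol. In its class 296 steps are computed alike, median move -10.0 kcal/mol; between -11.9 kcal/mol and -8.5 kcal/mol fall eight of ten moves: this step lies inside that span. For a next step of this class computed alike, add the class's median to its barrier at B3LYP/def2-SVP and allow 1.9 kcal/mol either way for the barrier at B3LYP-D3(BJ)/def2-SVP: in eight of ten cases or more a counted step stayed within the allowance. If nothing is added, this step's barrier at B3LYP/def2-SVP is 8.7 kcal/mol off the one at B3LYP-D3(BJ)/def2-SVP; counting the median in, the sum is 16.9 kcal/mol, the distance 1.3 kcal/mol: within the allowance. The 296 steps counted include this step.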